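What the forecaster could see was the drawing of the step and the bonds that change; what it could not see was any number from the calculation. The drawing is this: `C[C@H]1c2cc(Br)ccc2O[C@@H]1[c:11]1cc(OC)[c:7]([O:10][CH2:3][CH:6]=[CH2:1])[cH:9][c:8]1Br>>c12[C@@H]([C@@H]([C:11]3C=C([C:7](=[O:10])[C@@H:9]([C:8]=3Br)[CH2:1][CH:6]=[CH2:3])OC)Oc2ccc(c1)Br)C`

The change drawn is a Claisen rearrangement of an allyl aryl ether.

In the reactant, O10 joins ring carbon C7 to the methylene carbon C3 of the allyl chain, and C6 and C1 carry the terminal double bond. Ring carbon C9 bears a hydrogen and stands between C7 and C8. C8 bears a bromine, C11 bears the dihydrobenzofuranyl group, and the ring carbon on the other side of C7 bears a methoxy group. C1-C9 forms and C3-O10 breaks. In the product, O10-C7 rises to a double bond, C6-C3 becomes double and C1-C6 turns into a single bond.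

What should this step cost? The forecaster reasoned that the price would come from disturbing the benzene ring while the carbon-oxygen bond stretched. It judged that the substituents would shift this only modestly. The methoxy group might give small help. The bromine on C8 should impede the incoming C1. The forecaster reasoned that polarization of the ring by that halogen would partly offset this penalty. The dihydrobenzofuranyl group on C11 should matter little.

How long should the two changing bonds be at the transition state? The forecaster expected the breaking C3-O10 bond to be well stretched. The forming C1-C9 bond should be slightly longer than that, since the carbon-carbon contact would develop late and the bromine would keep C1 a little further away.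

Now the climb itself. The origin of both geometries and energies is a neural network potential, OrbMol v2. Gas-phase electronic energy is meant, measured from the minimum on the reactant side, unless noted. The reactant faces a 35.8 kcal/mol barrier. The blind forecast of 36.0 kcal/mol for the barrier lay 0.2 kcal/mol too high. The step as a whole comes with a 7.0 kcal/mol reaction energy, from start to end of the path. The path began from a single initial conformer.

What do the bonds look like at the transition state? Wiberg bond orders were taken from GFN2-xTB. Of the two bonds that form and break, the computation returns C1-C9 with a bond order of 0.35 at the transition state and C3-O10 with a bond order of 0.34. The ring carries C7-C9 with a bond order of 1.21, C9-C8 with a bond order of 1.23 and C8-C11 with a bond order of 1.52. Around the oxygen and the allyl chain stand O10-C7 with a bond order of 1.44, C6-C3 with a bond order of 1.47 and C1-C6 with a bond order of 1.46.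

Then the lengths, beginning with the bond to oxygen. The calculation returns C3-O10 measuring 1.44 Å at the start of the path and a C3-O10 distance of 2.03 Å at the saddle point. The guess of 2.20 Å for C3-O10 proved 0.17 Å too long.

The new carbon-carbon bond remains. The optimised structures have C1-C9 of length 1.56 Å at the product end and a C1-C9 distance of 2.14 Å at the saddle point. The forecast of 2.35 Å for C1-C9 proved 0.21 Å too long. The potential imitates ωB97M-V in def2-TZVPD. The energy of the saddle point was lowered by three tenths of a kcal/mol, to match DFT on steps of this kind.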